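I read the groups on the reacting atoms off the drawing: `C[c:5]1oc(=O)[cH:6][cH:7][cH:3]1.CS[C:2]#[CH:4]>>CS[C:2]1=[CH:4][C@:5]2(C)OC(=O)[C@H:6]1[CH:7]=[CH:3]2`. C5 carries a methyl group and is bonded to the ring oxygen. C6 is bonded to the carbonyl carbon of the ester group. C7 and C3 each carry one hydrogen. C2 carries the methylthio group. C4 carries one hydrogen. The ring runs C5, ring oxygen, carbonyl carbon, C6, C7, C3. So C5 and C6 lie across the ring from each other. I commit to the new bonds: C6-C2 forms and C5-C4 forms. Nothing breaks. C7-C3 rises to a double bond. C6-C7 drops to a single bond, C3-C5 drops to a single bond, and C2-C4 drops from a triple to a double bond. The ester group stays as a bridge between C5 and C6. The step drawn here, read from left to right, is a Diels-Alder reaction of a 2-pyrone with an alkyne.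

Now the expectations. The forecaster reasoned that the carbonyl would make the diene electron-poor. It reasoned that the methylthio group would make the alkyne electron-rich and push density onto C4. The forecaster judged that C5 would be the most electrophilic diene carbon. The forecaster concluded that C5-C4 would change before C6-C2. The forecaster expected one stage with no intermediate. The forecaster argued that disrupting the lactone ring would cost energy, and that the stiff alkyne would add to that cost. It thought the methylthio group should lower the barrier somewhat. The forecaster pictured the transition state midway between the two ends.

Now I go to the calculation. Barriers are counted from the complex of the two partners; unless something else is named they are given in electronic energy, in the gas phase, at B3LYP-D3(BJ)/def2-SVP. By bond order is meant the Wiberg bond order in the IAO basis, by charge the IAO charge.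

I fix on C6-C2 and C5-C4: 25% into the stretch of the path in which the bonds change, the electronic energy at B3LYP-D3(BJ)/def2-SVP in the gas phase stands at 24.0 kcal/mol above the complex of the two partners; C6-C2 is 2.52 Å long (bond order 0.13), C5-C4 is 2.27 Å long (0.20).

Where does the transition state lie? The transition state comes at 39% of the stretch of the path in which the bonds change. The blind forecast that the transition state would be central does not hold: judged by how far the bond changes have come at the transition state, 33% on average (under 40% early, over 60% late), the transition state is early; the per cent of the stretch says where it lies on the way, which is another measure.

How high is it? The calculation gives a barrier in electronic energy above the complex of the two partners at ωB97M-V/def2-TZVP//B3LYP-D3(BJ)/def2-SVP in the gas phase that comes to 28.6 kcal/mol. Beside it stands a barrier in electronic energy above the complex of the two partners at B3LYP-D3(BJ)/def2-SVP in the gas phase that comes to 26.6 kcal/mol. The blind forecast of 24.0 kcal/mol for the barrier in electronic energy above the complex of the two partners at B3LYP-D3(BJ)/def2-SVP in the gas phase came out 2.6 kcal/mol too low.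

Do C5-C4 and C6-C2 change together or one after the other? C5-C4 is half changed at 45% of the stretch of the path in which the bonds change, and C6-C2 is half changed at 57% of that stretch. As for the sequence, the blind forecast that C5-C4 would change before C6-C2 along the path has the numbers leaning for it: they put C5-C4 ahead, though not by enough on every measure for a firm call.

What shape does the path have? The forecast that the path would run in one stage holds: the path runs in one stage.

I go on along the path and look at C6-C2 and C5-C4 again: 51% into the stretch of the path in which the bonds change, the electronic energy at B3LYP-D3(BJ)/def2-SVP in the gas phase stands at 23.6 kcal/mol above the complex of the two partners; C6-C2 is 2.27 Å long (bond order 0.42), C5-C4 is 1.95 Å long (0.59). At 51% of that stretch the path is not yet at its end: the energy there lies 52.9 kcal/mol above the minimum at the product end of the path. That leaves a -29.3 kcal/mol reaction energy in electronic energy between the minima at the two ends of the path at B3LYP-D3(BJ)/def2-SVP in the gas phase.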